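What could a forecaster see here, and what could it not? It had the drawn structures, the bonds that change, the level and the medium, and it had no number from the calculation. The reaction as drawn is `c1ccc(-[c:9]2o[cH:4][cH:7][cH:1]2)cc1.FC(F)C[CH:6]=[O:5]>>FC(F)C[C@H:6]1[C@:9]2(c3ccccc3)O[C@@H:4]([CH:7]=[CH:1]2)[O:5]1`. As drawn, from left to right, this step is a hetero-Diels-Alder reaction of a diene with a heterodienophile. Partner A is `c1ccc(-[c:9]2[cH:1][cH:7][cH:4]o2)cc1`, which bears C1, C4, C7 and C9, and partner B is `[O:5]=[CH:6]CC(F)F`, which bears O5 and C6.

What can be read off these drawings? C9 carries the phenyl group and stands next to the ring oxygen, in a ring of five atoms. C4 is the other carbon beside that oxygen. C6 is the aldehyde carbon and O5 its oxygen. Two bonds form, C9-C6 and C4-O5. As drawn, C1-C7 rises to a double bond, while C9-C1 drops to a single bond, and so do C7-C4 and C6-O5.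

How hard should this be? The forecaster reasoned that the furan ring would give up a stabilisation on reacting. It thought that an aliphatic aldehyde would be only a weak partner for this purpose. It concluded that the barrier should pay for both shortcomings.

What of the two new bonds? The forecaster reasoned that the phenyl group and the ring oxygen would make C9 the best site for developing positive charge. It reasoned that C4-O5 should then be the more advanced bond at the transition state, and that C9-C6 should stay well beyond it in length. The forecaster concluded that one rather short bond beside one still long bond would amount to a central transition state.

The height of the climb has to be settled with care, and that needs a convention: unless something else is named, an energy here is an electronic energy at ωB97M-V/def2-TZVP on geometries from B3LYP-D3(BJ)/def2-SVP in the gas phase and a barrier is counted from the separated molecules. The path computed for this step runs through the endo saddle point. For this step the calculation gives a 23.6 kcal/mol barrier at ωB97M-V/def2-TZVP//B3LYP-D3(BJ)/def2-SVP in the gas phase, in electronic energy, above the separated molecules. The blind forecast of 29.0 kcal/mol for the barrier in electronic energy above the separated molecules at ωB97M-V/def2-TZVP//B3LYP-D3(BJ)/def2-SVP in the gas phase proved 5.4 kcal/mol too high.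

A barrier leaves open where the path ends. Next comes a reaction energy of 2.6 kcal/mol at ωB97M-V/def2-TZVP//B3LYP-D3(BJ)/def2-SVP in the gas phase, in electronic energy, between the separate, relaxed molecules of the two sides.

Which pair of frontier orbitals lies nearer in energy? The gap from the HOMO of partner B to the LUMO of partner A at B3LYP-D3(BJ)/def2-SVP, 6.5 eV, is larger than the gap from the HOMO of partner A to the LUMO of partner B at B3LYP-D3(BJ)/def2-SVP, 4.5 eV.

Does anything interrupt the path between its two ends? The path has a single stage.

Now the geometry, taking one new bond at a time. The optimised structures set a C9-C6 distance of 1.59 Å at the product end of the path beside a C9-C6 distance of 1.90 Å at the transition state. The forecast of 2.40 Å for C9-C6 proved 0.50 Å too long.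

The other new bond comes with a C4-O5 distance of 1.45 Å at the product end of the path and a C4-O5 distance of 1.93 Å at the transition state. The forecast of 2.05 Å for C4-O5 proved 0.12 Å too long, which counts as a hit.

A distance is one measure, and the amount of bond between two atoms is another. For that second measure a definition has to be named: by bond order is meant the Wiberg bond order in the IAO basis, by charge the IAO charge, at B3LYP-D3(BJ)/def2-SVP. The saddle point has a bond order of 0.56 for C9-C6 at the transition state and a bond order of 0.42 for C4-O5. What about the bonds that were there from the start? Inside the ring of partner A the same structure has a bond order of 1.64 for C1-C7, a bond order of 1.17 for C9-C1 and a bond order of 1.21 for C7-C4. The carbonyl group of partner B has a bond order of 1.32 for C6-O5.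

How far has the whole change come at this point? C9-C6 has made 62% of its change in bond order, and C4-O5 has made 47% of its change in bond order. The forecast that C4-O5 would be the more advanced bond does not hold: C9-C6 is ahead. The two bonds are also compared in one figure, a synchronicity of 0.86 at the transition state. On average the two forming bonds stand at 54% of their change in bond order at the transition state. The blind forecast that the transition state would be central holds: this is a central transition state.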